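`CO[C:4]1=[CH:3][C:1](=O)[C@@H:7]1C[Si](C)(C)C`

What does exchanging the (trimethylsilyl)methyl group on C7 for a cyanomethyl group do to the barrier of this ring opening, and to its transition state?

The rings in `CO[C:4]1=[CH:3][C:1](=O)[C@@H:7]1C[Si](C)(C)C` and `CO[C:4]1=[CH:3][C:1](=O)[C@@H:7]1CC#N` each have four members. C1 carries the carbonyl oxygen, C3 a hydrogen, C4 the methoxy group, and C7 a hydrogen and the group that varies. The two rings open to the ketenes `CO/[C:4]([CH:3]=[C:1]=O)=[CH:7]/C[Si](C)(C)C` and `CO/[C:4]([CH:3]=[C:1]=O)=[CH:7]/CC#N`. C1-C7 breaks, C1-C3 rises to a double bond, C4-C7 rises to a double bond and C3-C4 drops to a single bond. The change sits on C7, an atom that loses a bond, and a methylene carbon stands between C7 and the silicon or the cyano group.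

The forecaster reasoned that electron deficiency would develop at C7 during the opening. The forecaster expected the carbon-silicon bond to feed electron density into that site. The forecaster argued that the cyano group would pull density through the methylene. The forecaster thought that C7 would then be less able to support the transition state. The forecaster concluded that the (trimethylsilyl)methyl member would have the lower barrier, and it guessed a size for the gap.

The level is ωB97M-V/def2-TZVP//B3LYP-D3(BJ)/def2-SVP in the gas phase and the energies are given in electronic energy, unless something else is named; a barrier is counted from the reactant at its lowest located minimum. Turning to the two barriers, the blind forecast that the (trimethylsilyl)methyl member would have the lower barrier does not hold: the barrier in electronic energy above the reactant at its lowest located minimum at ωB97M-V/def2-TZVP//B3LYP-D3(BJ)/def2-SVP in the gas phase for the cyanomethyl member, 30.3 kcal/mol, is lower than that for the (trimethylsilyl)methyl member, 31.4 kcal/mol. The blind forecast of 2.0 kcal/mol for the gap by which the (trimethylsilyl)methyl member would lie below the other, both barriers taken in electronic energy above the reactant at its lowest located minimum at ωB97M-V/def2-TZVP//B3LYP-D3(BJ)/def2-SVP in the gas phase, came out 3.1 kcal/mol too large. Going from one group on C7 to the other, the barrier in electronic energy above the reactant at its lowest located minimum at ωB97M-V/def2-TZVP//B3LYP-D3(BJ)/def2-SVP in the gas phase of the (trimethylsilyl)methyl member lies 1.1 kcal/mol above that of the cyanomethyl member.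

The two transition states come next, atom by atom. The charges are IAO charges and the bond orders are of Wiberg's kind, in the IAO basis, at B3LYP-D3(BJ)/def2-SVP. The atom to ask about is C7, the carrier of the changed group. The charge on C7 at the transition state of the (trimethylsilyl)methyl member, -0.24 e, is more positive than that at the transition state of the cyanomethyl member, -0.27 e. C1 stands at the other end of the breaking bond, and here the charge on C1 at the transition state of the cyanomethyl member, 0.41 e, and that at the transition state of the (trimethylsilyl)methyl member, 0.41 e, are about the same. As for the place of the saddle point along the path, the transition state is late in both members.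

The end of the step remains. The reaction energy in electronic energy between the separate, relaxed molecules of the two sides at ωB97M-V/def2-TZVP//B3LYP-D3(BJ)/def2-SVP in the gas phase for the cyanomethyl member, 4.4 kcal/mol, is lower than that for the (trimethylsilyl)methyl member, 5.7 kcal/mol. A second pair of barriers closes the answer: the barrier in electronic energy above the reactant at its lowest located minimum at B3LYP-D3(BJ)/def2-SVP in the gas phase for the cyanomethyl member, 27.2 kcal/mol, is lower than that for the (trimethylsilyl)methyl member, 28.7 kcal/mol.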